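What can be read off the drawing before any number is asked for? The reactant `C[C@@:5](c1ccccn1)([CH2:1][CH:8]=[CH2:2])[CH:6]=[CH2:4]` has one carbon, C5, that bears four carbon groups: a methyl group, a pyridyl ring, a vinyl group made of C6 and C4, and an allyl group made of C1, C8 and C2. C4 and C2 are both terminal methylene ends. The product `C/[C:5](c1ccccn1)=[CH:6]\[CH2:4][CH2:2][CH:8]=[CH2:1]` keeps the methyl group and the pyridyl ring on C5.

Which bonds must change to get from one drawing to the other? C2-C4 forms. C1-C5 breaks. C5-C6 rises to a double bond and C8-C1 rises to a double bond. C6-C4 drops to a single bond and C2-C8 drops to a single bond. At the transition state the reacting atoms form a ring of six atoms, in a chair shape.

What would somebody guess who had only these drawings? The forecaster reasoned that the pyridyl ring on C5 should stabilise radical-like or allylic character there as C1-C5 lengthens. It reasoned that the breaking of C1-C5 would therefore run ahead of the forming of C2-C4. The same stabilisation, along with a product alkene conjugated with the ring, was expected to make the barrier somewhat lower than that of a plain aliphatic case. The forecaster pictured a transition state midway along the path. It expected a single continuous passage with no intermediate.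

Before any number can be weighed, one has to know what it counts. On the energies, what follows is electronic energy at B3LYP-D3(BJ)/def2-SVP in the gas phase wherever nothing else is named, with each barrier counted from the minimum at the reactant end of the path. On the bonds, the charges are IAO charges and the bond orders are of Wiberg's kind, in the IAO basis.

Now to the path itself, starting on the reactant side. The thing to look at is how the two sigma bonds of the ring stand while the energy is on its way to the top: at 24% of the stretch of the path in which the bonds change the electronic energy at B3LYP-D3(BJ)/def2-SVP in the gas phase is 18.9 kcal/mol above the minimum at the reactant end of the path, with C2-C4 at 2.47 Å (bond order 0.13), C1-C5 at 1.88 Å (0.72).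

Where is the top, and how high is it? The calculation places the transition state lies at 49% of the stretch of the path in which the bonds change. The climb to that point comes out as a barrier of 26.0 kcal/mol in electronic energy above the minimum at the reactant end of the path at B3LYP-D3(BJ)/def2-SVP in the gas phase. A sceptic asks at once what a second functional makes of the same geometry, and the answer is a barrier of 34.1 kcal/mol in electronic energy above the minimum at the reactant end of the path at ωB97M-V/def2-TZVP//B3LYP-D3(BJ)/def2-SVP in the gas phase. As to the height, the blind forecast of 28.0 kcal/mol for the barrier in electronic energy above the minimum at the reactant end of the path at B3LYP-D3(BJ)/def2-SVP in the gas phase was 2.0 kcal/mol too high, which counts as a hit. The blind forecast that the transition state would be central holds: judged by how far the bond changes have come, the transition state is central.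

What do the same two bonds look like on the product side of the top? There, at 75% of the stretch of the path in which the bonds change the electronic energy at B3LYP-D3(BJ)/def2-SVP in the gas phase is 18.2 kcal/mol above the minimum at the reactant end of the path, with C2-C4 at 1.92 Å (bond order 0.73), C1-C5 at 2.38 Å (0.15).

Is there any pause between the changes? Regarding the course of the path, the blind forecast that the path would run in one stage holds: along the path the bonds change in one stage.

That leaves the sequence of the two sigma bonds. What has to be known is where each passes its own midpoint. In the computed path C1-C5 reaches half of its change at 45% of the stretch of the path in which the bonds change, and C2-C4 reaches half of its change at 57% of that stretch. On the question of sequence, the blind forecast that C1-C5 would change before C2-C4 along the path has the numbers leaning in its favour: they put C1-C5 ahead, though not by enough on every measure for a firm call.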